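`OC(O)[OH:4].C=[CH:2][CH:8]=O`

Start with the bonds that change: H4-C2 forms, O4-C8 forms, O4-H4 breaks and C8-C2 breaks; look at the reaction as drawn: `OC(O)[OH:4].C=[CH:2][CH:8]=O>>O=[CH:8][O:4]C(O)O.C=[CH2:2]`. The bonds that change in this step: a carbon-hydrogen bond forms, a carbon-oxygen bond forms, a carbon-carbon bond breaks and a hydrogen-oxygen bond breaks; the members of its class, steps that start from two molecules, drawn from a public data set and recomputed here, share this pattern. For the class it counts which bonds change and which of them share an atom, nothing else in the molecules; no member has more than 10 non-hydrogen atoms. What are you looking at? One reactant, `OC(O)[OH:4]`, is a single carbon carrying one hydrogen and three hydroxyl groups, and O4 with its H4 is one of those three groups. The other, `C=[CH:2][CH:8]=O`, is a chain of three carbons: a methylene end double-bonded to C2, C2 with one hydrogen of its own, and then C8, an aldehyde carbon with its hydrogen and its doubly bonded oxygen. Neither molecule has a ring as drawn, and neither carries a formal charge. Where does H4 go? O4-H4 breaks and H4-C2 forms, and C2 is the carbon that receives it. And what happens at C8? C8-C2 breaks and O4-C8 forms, in the same step. At the saddle point the reacting atoms H4, C2, C8 and O4 form a ring of four atoms. What comes out? O4 now bears the formyl group of C8 in `O=[CH:8][O:4]C(O)O`, a formate ester, and C2 now bears the former H4 as its second hydrogen in `C=C`, ethene. The geometries come from B3LYP-D3(BJ)/def2-SVP; the barriers, electronic energies in the gas phase, count from the separated molecules. This step's barrier reads 55.2 kcal/mol at B3LYP-D3(BJ)/def2-SVP and 63.4 kcal/mol at ωB97M-V/def2-TZVP, a move by +8.2 kcal/mol. The 69 steps of its class computed alike show +8.8 kcal/mol in the median for that change, eight of ten between +6.8 kcal/mol and +10.3 kcal/mol: this step lies inside that span. What carries over to a next step computed alike is the barrier at B3LYP-D3(BJ)/def2-SVP plus the class's median, with an allowance of 2.0 kcal/mol, as an estimate of the barrier at ωB97M-V/def2-TZVP: eight of ten or more of the counted steps lay inside. Left as it stands, this step's 55.2 kcal/mol at B3LYP-D3(BJ)/def2-SVP lies 8.2 kcal/mol from its barrier at ωB97M-V/def2-TZVP; adding the median gives 64.0 kcal/mol and leaves 0.6 kcal/mol: within the allowance. This step is one of the 69 steps counted.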